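I start with what is drawn. `[O-:8][N+:9]#[C:4]C(F)(F)F` has the trifluoromethyl group on C4. C4 is triply bonded to N9, and N9 carries O8. N9 has a formal plus charge and O8 a formal minus charge. `[CH2:3]=[C:2](CO)C(=O)OC` has the double bond C2-C3. C2 carries the ester group and the hydroxymethyl group. C3 is a bare methylene end.

I see two ways to join these molecules. On the substituted carbon at carbon path, C4-C2 forms and O8-C3 forms, giving `COC(=O)[C@:2]1(CO)[CH2:3][O:8][N:9]=[C:4]1C(F)(F)F`. On the substituted carbon at oxygen path, C4-C3 forms and O8-C2 forms, giving `COC(=O)[C@:2]1(CO)[CH2:3][C:4](C(F)(F)F)=[N:9][O:8]1`. C2-C3 drops to a single bond and C4-N9 drops to a double bond on both paths. In one product C2 sits next to C4 and its trifluoromethyl group. In the other product C2 sits next to O8. Both transition states have the reacting atoms in a ring of five atoms, and in both the ester carbonyl group is s-trans to the reacting double bond C2-C3.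

What can be argued from these structures alone? The forecaster reasoned that C4 at C2 would press the ester and hydroxymethyl groups against the trifluoromethyl group. It reasoned that the small O8 at C2 would avoid that. The forecaster expected that the ester group would put the larger coefficient of the filled alkene orbital on C3. It thought that the trifluoromethyl group would make C4 the most electrophilic atom of its molecule. The forecaster reasoned that the best overlap would pair C4 with C3. The forecaster expected that the substituted carbon at oxygen path would have the lower barrier. The forecaster guessed a definite size for the gap between the two barriers.

What follows is electronic energy at ωB97M-V/def2-TZVP on geometries from B3LYP-D3(BJ)/def2-SVP in the gas phase wherever nothing else is named, with each barrier counted from the separated molecules. The blind forecast that the substituted carbon at oxygen path would have the lower barrier holds: the barrier in electronic energy above the separated molecules at ωB97M-V/def2-TZVP//B3LYP-D3(BJ)/def2-SVP in the gas phase on the substituted carbon at oxygen path, 8.9 kcal/mol, is lower than that on the substituted carbon at carbon path, 11.0 kcal/mol. On the size of the gap, the blind forecast of 3.5 kcal/mol for the gap by which the substituted carbon at oxygen path would lie below the other, both barriers taken in electronic energy above the separated molecules at ωB97M-V/def2-TZVP//B3LYP-D3(BJ)/def2-SVP in the gas phase, came out 1.4 kcal/mol too large, which counts as a hit.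

Now I commit to the verdict. The substituted carbon at oxygen path is favoured over the substituted carbon at carbon path, of the paths computed. For the margin, the barrier in electronic energy above the separated molecules at ωB97M-V/def2-TZVP//B3LYP-D3(BJ)/def2-SVP in the gas phase of the substituted carbon at oxygen path lies 2.1 kcal/mol below that of the substituted carbon at carbon path.

Next I ask where each transition state stands along its path. The charges are IAO charges and the bond orders are of Wiberg's kind, in the IAO basis, at B3LYP-D3(BJ)/def2-SVP. The transition state is early in both paths. Then I set the progress of the two paths side by side. The two paths are about the same in the mean share of their change in bond order that the two forming bonds have made, the charge on C4 and the charge on O8, all at the transition state.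

That leaves what differs. Synchronicity is the next thing I check. The synchronicity at the transition state of the substituted carbon at oxygen path, 0.71, is smaller than that at the transition state of the substituted carbon at carbon path, 0.98.

Now I read the charges on the two carbons of the former double bond, one path at a time. The calculation sets -0.07 e on C2 at the transition state of the substituted carbon at carbon path beside -0.21 e on C3. The other path has -0.27 e on C3 at the transition state of the substituted carbon at oxygen path and -0.02 e on C2.

Then I go on to the two products. The reaction energy in electronic energy between the separate, relaxed molecules of the two sides at ωB97M-V/def2-TZVP//B3LYP-D3(BJ)/def2-SVP in the gas phase on the substituted carbon at oxygen path, -56.5 kcal/mol, is lower than that on the substituted carbon at carbon path, -54.0 kcal/mol.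

I take one last look at the barriers. The barrier in electronic energy above the separated molecules at B3LYP-D3(BJ)/def2-SVP in the gas phase on the substituted carbon at oxygen path, 3.6 kcal/mol, is lower than that on the substituted carbon at carbon path, 5.8 kcal/mol.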